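Question: for the fragmentation of `C=CC(=O)C(N)N` into `[H]/N=C/N` and `CC=C=O`, what would one forecast from the structures alone for the barrier, for the lengths of the two breaking bonds and for the position of the transition state, and what does the calculation give?

The forecaster thought at once of a hydrogen handed round a ring. With labels the step is `N[CH:3]([C:2](=O)[CH:9]=[CH2:5])[NH2:4]>>[H]/[N:4]=[CH:3]/N.O=[C:2]=[CH:9][CH3:5]`. Read off the drawing, H4 sits on the amino nitrogen N4, N4 is bonded to C3, C3 to the carbonyl carbon C2, C2 to C9, and C9 to the terminal vinyl carbon C5. These six atoms make up the ring of the transition state. The bond C5-H4 forms. The bond N4-H4 breaks, and C3-C2 breaks as well, which cuts the molecule into its two fragments. C3-N4 rises to a double bond, C2-C9 rises to a double bond, and C9-C5 drops to a single bond. C3 carries a second amino group that takes no part in the ring, and C2 keeps its oxygen throughout.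

The forecaster reasoned that the carbonyl group on C2 should weaken the bond to C3, and that it should let negative character developing at C2 and C9 spread onto oxygen. It reasoned that the second amino group should steady the positive character developing at C3. The forecaster held that a hydrogen on nitrogen should be easier to hand over than one on carbon. Against these helps, the forecaster argued that cutting a whole carbon-carbon single bond without any catalyst would still demand a great deal of thermal energy, and its guess for the barrier was made on that balance. For the geometry the forecaster pictured an even reorganisation around the ring. C3-C2 was expected to be stretched beyond a single bond yet still holding. N4-H4 was expected to be lengthened, with the hydrogen roughly midway on its journey to C5. The forecaster concluded that bond orders should change in a balanced way, so the transition state should lie in the middle of the path.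

Now the calculation, geometry to begin with. The starting minimum has C3-C2 measuring 1.54 Å at the reactant end of the path and N4-H4 measuring 1.02 Å. The saddle point at this level shows C5-H4 at 1.57 Å and N4-H4 at 1.17 Å and C3-C2 at 2.31 Å at the transition state. How far does each bond stand in its change? A word on definitions is needed here: bond orders are Wiberg bond orders in the IAO basis and charges are IAO charges, at B3LYP-D3(BJ)/def2-SVP. For the carbon-carbon bond, C3-C2 has covered 72% of the way to its product bond order at the transition state. For the two bonds to the travelling hydrogen, N4-H4 has covered 33% of the way to its product bond order, and C5-H4 has covered 31% of the way to its product bond order. The reorganisation is thus less even and balanced than the forecaster pictured, with C3-C2 well ahead of both bonds to the hydrogen. Set side by side, the bond order of N4-H4 at the transition state, 0.62, is larger than that of C3-C2, 0.27. As for the sequence, along the path C3-C2 changes before N4-H4, and along the path C3-C2 changes before C5-H4. All the same, along the path the bonds change in one stage. Over the ring, on average the three forming and breaking bonds stand at 45% of their change in bond order at the transition state. The charge at the carbon that receives the hydrogen goes from C5 with a charge of -0.26 e at the reactant end of the path to C5 with a charge of -0.42 e at the transition state.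

The question of height comes next, and with it the convention: what follows is electronic energy at ωB97M-V/def2-TZVP on geometries from B3LYP-D3(BJ)/def2-SVP in the gas phase wherever nothing else is named, with each barrier counted from the minimum at the reactant end of the path. At the three levels applied, the same saddle point gives a barrier of 42.2 kcal/mol at B3LYP-D3(BJ)/def2-SVP, 50.6 kcal/mol at M06-2X/def2-TZVP and 52.5 kcal/mol at ωB97M-V/def2-TZVP. The fragmentation itself comes with a reaction energy of 3.3 kcal/mol in electronic energy between the minima at the two ends of the path at ωB97M-V/def2-TZVP//B3LYP-D3(BJ)/def2-SVP in the gas phase.

The verdicts follow, guess by guess. On the height: the blind forecast of 45.0 kcal/mol for the barrier at ωB97M-V/def2-TZVP came out 7.5 kcal/mol too low. On the bond from nitrogen to hydrogen: the blind forecast of 1.30 Å for N4-H4 at the transition state came out 0.13 Å too long, which counts as a hit. On the carbon-carbon bond: the forecast of 2.15 Å for C3-C2 came out 0.16 Å too short. On where the saddle point lies along the path: the blind forecast that the transition state would be central holds: this is a central transition state.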